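`CCc1cccc[c:3]1[O:1]/[C:2](C)=[N:9]/C`

Study notes on one step, reading the drawing: an ethyl group sits on the ring carbon next to C3, a methyl group sits on C2, and a second methyl group sits on N9. The other ring neighbour of C3 carries a hydrogen atom. The step as drawn: `CCc1cccc[c:3]1[O:1]/[C:2](C)=[N:9]/C>>CCc1cccc[c:3]1[N:9](C)[C:2](C)=[O:1]`. The step drawn here, read from left to right, is a Chapman rearrangement.

The left side is an aryl imidate: the benzene ring is tied through O1 to C2, and C2 carries a double bond to N9. The right side is a tertiary amide: N9 holds the benzene ring at C3, and C2 is a carbonyl carbon with O1 as its oxygen. Each side is one neutral molecule, and the two are isomers. C3-N9 forms, giving a new bond between ring carbon and nitrogen. C3-O1 breaks, which leaves O1 attached to C2 alone. O1-C2 rises to a double bond. C2-N9 drops to a single bond. Counting non-hydrogen neighbours, N9 has two on the left and three on the right, while O1 has two on the left and one on the right. The new bond at C3 stands directly beside the ring carbon that bears the ethyl group.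

Everything here is at B3LYP-D3(BJ)/def2-SVP in the gas phase, the geometries and harmonic frequencies too; in this class one molecule becomes another; both reaction energies are taken between the reactant and the product, each at its lowest located minimum, the reactant side's energy being taken off the product side's; free energies are for ideal gases at 298.15 K, each species at 1 atm. This step's reaction energy: -20.6 kcal/mol in electronic energy, -19.8 kcal/mol in free energy; the correction is +0.8 kcal/mol. +0.2 kcal/mol is the entropy term by itself: with the count of molecules unchanged, translation carries over and rotation nearly so; beside the entropy term stands +0.6 kcal/mol of zero-point energy and thermal enthalpy. Class aside, over 14,077 computed steps in which one molecule becomes another, none larger than 26 non-hydrogen atoms, around a median of 0.0 kcal/mol, four in five of the corrections lie from -1.7 kcal/mol to +2.8 kcal/mol; without a class to go by, the estimate is the electronic reaction energy itself, give or take 2.8 kcal/mol. For the 151 steps counted in this class alone the correction has a median of +1.0 kcal/mol and spans +0.4 kcal/mol to +1.9 kcal/mol in four cases of five; this step's own correction lies inside that range. On a further step of the class the estimate of the reaction energy in free energy is its electronic reaction energy plus 1.0 kcal/mol, give or take 0.9 kcal/mol, that range's farthest reach from its median; what the margin covers is the correction's spread, not the error of a reaction energy. This step by the coarser rule: -20.6 kcal/mol unchanged, against -19.8 kcal/mol from the calculation, a gap of 0.8 kcal/mol, inside that rule's margin of 2.8 kcal/mol. The class's rule, worked likewise: -20.6 kcal/mol plus 1.0 kcal/mol gives -19.6 kcal/mol, 0.2 kcal/mol from the computed -19.8 kcal/mol, inside the class's margin of 0.9 kcal/mol; on this step the class's rule is the closer of the two.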